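Which bonds have to be made and which broken in `O=[N+]([O-])c1ccc([S@:4]([CH2:9][CH:7]=[CH2:3])=[O:2])cc1>>O=[N+]([O-])c1ccc([S:4][O:2][CH2:3][CH:7]=[CH2:9])cc1`?

C3-O2 is the bond to be made, and C9-S4 is the bond to be broken. The step drawn here, read from left to right, is a [2,3]-sigmatropic rearrangement of an allylic sulfoxide or selenoxide (the Mislow-Evans type). The left-hand molecule is a sulfoxide: S4 carries O2 through a drawn double bond, a benzene ring with a nitro group para to the sulfur, and an allyl group attached through C9. C9 is a methylene carbon joined to C7, a carbon with one hydrogen, and C7 is joined by a double bond to C3, a methylene end. S4 is drawn as a stereocentre on this side. The right-hand molecule is an allyl sulfenate ester: S4 carries the aryl ring and a single bond to O2, and O2 carries C3. C3-C7 drops to a single bond, C7-C9 rises to a double bond, and S4-O2 drops to a single bond. C9 is the methylene end of the new alkene. S4 has two bonds on this side and is drawn with no stereocentre. At the transition state, the reacting atoms S4, O2, C3, C7 and C9 form a ring of five atoms.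

Only the level of the energy changes: the geometries are those of B3LYP-D3(BJ)/def2-SVP; a reaction energy is the difference between the reactant and the product, each at its lowest located minimum; the energies are electronic, in the gas phase. From B3LYP-D3(BJ)/def2-SVP to ωB97M-V/def2-TZVP this step's reaction energy goes from -11.6 kcal/mol to -1.4 kcal/mol: the reaction energy shifts by +10.2 kcal/mol. In this class, with 139 steps counted, the shift has its median at +8.8 kcal/mol; +2.1 kcal/mol to +10.7 kcal/mol holds eight of ten; this step is among those counted and lies inside that span. For a further step of this class, the estimate of the reaction energy at ωB97M-V/def2-TZVP is the value at B3LYP-D3(BJ)/def2-SVP plus 8.8 kcal/mol; the margin is 6.7 kcal/mol, as far as that span reaches from the median; the margin is on the shift between the two levels alone, not on how accurate either level is. Worked on this step, -11.6 kcal/mol plus 8.8 kcal/mol makes -2.8 kcal/mol, where ωB97M-V/def2-TZVP gives -1.4 kcal/mol; 1.4 kcal/mol apart, inside the margin. By experiment, the equilibrium between an allylic sulfoxide and its sulfenate usually lies on the side of the sulfoxide.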